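The bonds to be made and broken can be read from the reaction as drawn: `[O-][N+:7]([O-])=[C:4]1CCCC1.C1CC1[CH:5]=[O:6]>>O=[N+:7]([O-])[C:4]1([C@H:5](C2CC2)[O-:6])CCCC1`. One bond forms, C4-C5, and it joins carbon C4 of the nitronate to the carbonyl carbon C5 of the aldehyde. No bond is drawn as breaking. C4-N7 drops to a single bond, and C5-O6 drops to a single bond as well, while the bond from N7 to one of its oxygens rises to a double bond.

On the left, C4 is a member of a five-membered carbon ring and carries a double bond to N7, and N7 bears two oxygens. In the second partner, C5 bears a hydrogen, a three-membered carbon ring and a double bond to O6. On the right, C4 has four single bonds: to N7, to C5 and to its two ring neighbours. N7 now belongs to a nitro group, O6 is an alkoxide oxygen on C5, and C5 is a stereocentre, drawn with one configuration. The five-membered ring and the three-membered ring thus stand on adjacent carbons, C4 and C5. The atoms to follow are C4, C5, N7 and O6.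

The step drawn here, read from left to right, is an addition of a nitronate to an aldehyde, the carbon-carbon step of the Henry reaction.

Following C4-C5 along the path calls for two conventions. Here the level is B3LYP-D3(BJ)/ma-def2-SVP (with p functions on hydrogen) in a conductor-like polarizable continuum model of dimethyl sulfoxide, energies are told in electronic energy and a barrier is measured from the complex of the two partners, save where something else is named; the geometries were optimised in that medium too. Bond orders are Wiberg bond orders in the IAO basis and charges are IAO charges. Along the path the bonds change in one stage.

At what point of the path has C4-C5 made half of its change? C4-C5 has made half of its change by 71% of the stretch of the path in which the bonds change. C4 and C5 remain the atoms to look at. Once 74% of the stretch of the path in which the bonds change lies behind, the electronic energy at B3LYP-D3(BJ)/ma-def2-SVP (with p functions on hydrogen) in a conductor-like polarizable continuum model of dimethyl sulfoxide has come to 10.2 kcal/mol above the complex of the two partners; C4-C5 measures 2.00 Å (bond order 0.44).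

Where does the transition state lie? 81% of the stretch of the path in which the bonds change lies before the transition state. How high does it stand? The calculation finds a barrier of 10.6 kcal/mol in electronic energy above the complex of the two partners at B3LYP-D3(BJ)/ma-def2-SVP (with p functions on hydrogen) in a conductor-like polarizable continuum model of dimethyl sulfoxide. Beside it stands a barrier of 10.1 kcal/mol in electronic energy above the complex of the two partners at ωB97M-V/def2-TZVP//B3LYP-D3(BJ)/ma-def2-SVP (with p functions on hydrogen) in a conductor-like polarizable continuum model of dimethyl sulfoxide. How far has the bond change come at that saddle point? Judged by how far the bond change has come at the transition state, 67% (under 40% early, over 60% late), the transition state is late; the per cent of the stretch says where it lies on the way, which is another measure.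

Then C4 and C5 are the atoms to look at again. Once 99% of the stretch of the path in which the bonds change lies behind, the electronic energy at B3LYP-D3(BJ)/ma-def2-SVP (with p functions on hydrogen) in a conductor-like polarizable continuum model of dimethyl sulfoxide has come to 9.8 kcal/mol above the complex of the two partners; C4-C5 measures 1.71 Å (bond order 0.74). The step carries a reaction energy of 9.5 kcal/mol in electronic energy between the minima at the two ends of the path at B3LYP-D3(BJ)/ma-def2-SVP (with p functions on hydrogen) in a conductor-like polarizable continuum model of dimethyl sulfoxide.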